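The bonds to be made and broken both end at silicon in the reaction `CO[C:7]1=[CH:2][CH:5]=[CH:8][C@H:4]1[SiH3:1]>>CO[C:7]1=[CH:4][C@H:8]([SiH3:1])[CH:5]=[CH:2]1`. As drawn, from left to right, this step is a [1,5]-sigmatropic shift of a silyl group around a cyclopentadiene ring. Si1-C8 forms and Si1-C4 breaks, and the three hydrogens on Si1 stay where they are. The reactant has a ring of five carbons, which reads C4, C7, C2, C5, C8 and back to C4. C4 is its one saturated ring carbon, and it bears the silyl group and one hydrogen. The two ring neighbours of C4 differ: C7 carries the methoxy group and no hydrogen, while C8 carries one hydrogen. C2 and C5 each carry one hydrogen as well. The ring holds two double bonds, C2-C7 and C8-C5, linked through the ring single bond C5-C2, and these make up a diene with C7 at one end and C8 at the other. Silicon therefore ends up on the hydrogen-bearing neighbour of C4, and the methoxy-bearing C7 receives no new group. C2-C7 drops to a single bond, and C8-C5 drops to a single bond. C4-C7 rises to a double bond, and C5-C2 rises to a double bond. The product is an isomer of the reactant with the same ring: its saturated carbon is now C8, which bears the silyl group and one hydrogen, and C4 keeps its hydrogen as a carbon of a double bond. Its diene runs C4, C7, C2, C5, which places the methoxy group on an inner diene carbon. Each structure is drawn with a defined configuration at its saturated carbon. Geometries from B3LYP-D3(BJ)/def2-SVP; on them electronic energies in the gas phase, barriers from the reactant at its lowest located minimum. This step's barrier is 17.0 kcal/mol at B3LYP-D3(BJ)/def2-SVP and 15.5 kcal/mol at ωB97M-V/def2-TZVP: it moves by -1.5 kcal/mol. The class's own record, 212 steps computed alike: a median move of -1.7 kcal/mol, eight of ten from -2.6 kcal/mol to -1.3 kcal/mol: this step lies inside that span. What to allow for on a next step of this class computed alike: 0.9 kcal/mol around the barrier at B3LYP-D3(BJ)/def2-SVP with the class's median added, as in eight of ten or more of these steps. Tried on this step: 15.3 kcal/mol expected, 15.5 kcal/mol found at ωB97M-V/def2-TZVP: off by 0.2 kcal/mol, inside the allowance.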